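`O=C1CC[N+:9](=[CH2:6])[N-:5]1.C/[CH:4]=[CH:1]\[N+](=O)[O-]>>C[C@H:4]1[CH2:6][N:9]2CCC(=O)[N:5]2[C@H:1]1[N+](=O)[O-]`

`O=C1CC[N+:9](=[CH2:6])[N-:5]1.C/[CH:4]=[CH:1]\C=O>>C[C@@H:4]1[CH2:6][N:9]2CCC(=O)[N:5]2[C@@H:1]1C=O`

The two reactions drawn here belong to one class: read from left to right, each is a 1,3-dipolar cycloaddition of an azomethine imine to an alkene.

The two drawings differ at one place: the group on C1 of the alkene is a nitro group in the nitro member and a formyl group in the formyl member. The nitro group is bonded to C1 through its nitrogen, the formyl group through its carbon. All else is common to both reactions. The azomethine imine is one and the same molecule in each, a five-membered ring that holds a carbonyl group and two methylene groups. In it, N9 carries the positive charge and is double-bonded to the methylene carbon C6 outside the ring, and N5 carries the negative charge and is bonded to the carbonyl carbon. The alkene has a methyl group on C4, cis across the double bond to the group on C1. Two bonds form, C6-C4 and N5-C1, and no bond breaks. C6-N9 drops to a single bond, and C4-C1 drops to a single bond. The varied group sits directly on a reacting atom: C1 gains the new bond to N5. Each product is a neutral bicyclic compound of two fused five-membered rings. The new ring runs through C4, C6, N9, N5 and C1, with the methyl group on C4 and the varied group on C1.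

For either member a barrier is the height above the separated molecules; two barriers that lie 1.0 kcal/mol or less apart count as too close to call; the barriers are given in electronic energy, all of them at B3LYP-D3(BJ)/def2-SVP; no structure is optimised anew in the solvent model: the geometries are the gas-phase ones. Each member's transition state is the exo one; the endo paths are not compared here.

The nitro member's barrier stands at 4.1 kcal/mol and the formyl member's at 2.6 kcal/mol in the gas phase; the gap is 1.5 kcal/mol, and the lower barrier is the formyl member's.

The nitro member comes to a barrier of 6.1 kcal/mol in a conductor-like polarizable continuum model of acetonitrile, the formyl member to one of 5.7 kcal/mol: the two lie 0.4 kcal/mol apart, too close to call.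

The barriers move by +2.0 kcal/mol for the nitro member and by +3.1 kcal/mol for the formyl member between the gas phase and the conductor-like model of acetonitrile; the formyl member's barrier less the nitro member's makes a gap of -1.5 kcal/mol before the change and of -0.4 kcal/mol after, a move of 1.1 kcal/mol.

For the 105 pairs counted in this class, which 134 reactions make up, 4.1 kcal/mol is the median size of a barrier's move and 0.8 kcal/mol that of a gap's; eight of ten gaps move by 1.4 kcal/mol or less; of the 79 pairs with a called gap in the gas phase the order is the same in the conductor-like model of acetonitrile for 64, the other way round for none and too close to call for 15; the class's count takes in this pair too.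

As for a further pair of this class, carry the gap over from the gas phase to the conductor-like model of acetonitrile unchanged and allow 1.4 kcal/mol, which covers eight cases of ten; the barriers themselves move at least twice as far: 4.1 kcal/mol in the median against 0.8 kcal/mol; none of these numbers says how accurate the continuum model is.

Worked on this pair: a move of 1.1 kcal/mol, within the allowance of 1.4 kcal/mol; the order of the two is called in the gas phase and too close to call in the conductor-like model of acetonitrile.

How often such an estimate holds was counted on some computed cases of the class; for further cases it may hold less often.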